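Notes to self on this step. Start at the reactant end, with every bond still as drawn on the left: `[BH3-:9][NH3+:6].Cc1cccc(/[CH:8]=[N:3]/C)c1>>[BH2:9][NH2:6].Cc1cccc([CH2:8][NH:3]C)c1`. The step drawn here, read from left to right, is a transfer of two hydrogens from an amine borane to an imine.

Left side, going atom by atom. In `[BH3-:9][NH3+:6]`, boron B9 is joined to nitrogen N6, and each of them carries three hydrogens. B9 has a formal minus charge and N6 a formal plus charge. H6 is one of the hydrogens on N6, and H9 is one of the hydrogens on B9. The other molecule, `C/[N:3]=[CH:8]/c1cccc(C)c1`, has the carbon-nitrogen double bond C8-N3. N3 carries a methyl group and has no hydrogen. C8 carries one hydrogen and a six-membered benzene ring, and that ring has a second methyl group meta to C8.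

Right side. There is `[BH2:9][NH2:6]`, drawn with no formal charges, and `C[NH:3][CH2:8]c1cccc(C)c1`, where N3 holds the former H6 and C8 holds the former H9. B9 and N6 are left with two hydrogens each. The ring and both methyl groups are drawn alike on the two sides. Two bonds form, H6-N3 and H9-C8. Two bonds break, H6-N6 and B9-H9. C8-N3 drops to a single bond. So each of the two moving hydrogens changes partner: H6 goes from N6 to N3, and H9 goes from B9 to C8.

Conventions for everything below. Energies are given in electronic energy at B3LYP-D3(BJ)/def2-SVP in the gas phase, unless something else is named, and a barrier is counted from the complex of the two partners. Charges are IAO charges and bond orders are Wiberg bond orders in the IAO basis.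

Where on the path does the transition state lie? The transition state comes at 42% of the stretch of the path in which the bonds change. The path runs in one stage.

What do the four bonds around H6 and H9 look like at that point? At 42% of the stretch of the path in which the bonds change the electronic energy at B3LYP-D3(BJ)/def2-SVP in the gas phase is 19.6 kcal/mol above the complex of the two partners, with H6-N3 at 1.25 Å (bond order 0.48), H9-C8 at 1.67 Å (0.25), H6-N6 at 1.33 Å (0.42), B9-H9 at 1.33 Å (0.67). Take H6 by itself: at the transition state, H6-N6 and H6-N3 are about equally far along.

How does the transition state rate by bond progress, early or late? Judged by how far the bond changes have come at the transition state, 39% on average (under 40% early, over 60% late), the transition state is early; the per cent of the stretch says where it lies on the way, which is another measure.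

How high is the barrier? The calculation finds a 19.6 kcal/mol barrier in electronic energy above the complex of the two partners at B3LYP-D3(BJ)/def2-SVP in the gas phase, alongside a 23.6 kcal/mol barrier in electronic energy above the complex of the two partners at ωB97M-V/def2-TZVP//B3LYP-D3(BJ)/def2-SVP in the gas phase.

Then take N3 and C8 once more, each with its new hydrogen, and B9 and N6 with theirs gone: at 97% of the stretch of the path in which the bonds change the electronic energy at B3LYP-D3(BJ)/def2-SVP in the gas phase is 8.5 kcal/mol below the complex of the two partners, with H6-N3 at 1.02 Å (bond order 0.87), H9-C8 at 1.12 Å (0.86), H6-N6 at 2.01 Å (0.04), B9-H9 at 1.96 Å (0.06). At 97% of that stretch the path is not yet at its end: the energy there lies 9.4 kcal/mol above the minimum at the product end of the path. The whole path has a reaction energy in electronic energy between the minima at the two ends of the path at B3LYP-D3(BJ)/def2-SVP in the gas phase that comes to -17.9 kcal/mol.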